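`FC(F)(F)[C:8]#[N+:1][O-:2].FC(F)[C:7](C1CC1)=[O:9]`

The bonds of this step change in a ring of five atoms, C8, N1, O2, C7 and O9, and the reaction as drawn is `FC(F)(F)[C:8]#[N+:1][O-:2].FC(F)[C:7](C1CC1)=[O:9]>>FC(F)[C@:7]1(C2CC2)[O:2][N:1]=[C:8](C(F)(F)F)[O:9]1`. As drawn, from left to right, this step is a 1,3-dipolar cycloaddition of a nitrile oxide to a carbonyl group. Partner A is `[O-:2][N+:1]#[C:8]C(F)(F)F`, which bears N1, O2 and C8, and partner B is `[O:9]=[C:7](C(F)F)C1CC1`, which bears C7 and O9.

In partner A, C8 carries the trifluoromethyl group and is triply bonded to N1. N1 bears a formal positive charge and is joined to O2, which bears a formal negative charge. In partner B, the carbonyl carbon C7 carries a difluoromethyl group and a cyclopropyl ring, and is double bonded to O9. Two bonds form, C8-O9 and O2-C7, and they close the five-membered ring of the product. O9-C7 drops to a single bond, and C8-N1, triple in partner A, is drawn double in the product. C7 then holds both ring oxygens along with its two groups, while C8 keeps the trifluoromethyl group.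

The drawing leaves several matters open. What are the lengths of the two new bonds at the transition state? Where between reactants and product does that point lie? How high is the barrier, what does it cost to bend each partner into shape, and where does the step end?

The optimised saddle point, with a single imaginary frequency of 432i cm-1, has C8-O9 at 1.91 Å and O2-C7 at 2.24 Å at the transition state. The path ends with a C8-O9 distance of 1.35 Å at the product end of the path and an O2-C7 distance of 1.45 Å.

Bond orders give a second measure of the same structure, and the bond orders are of Wiberg's kind, in the IAO basis, at B3LYP-D3(BJ)/def2-SVP. For the two new bonds, the calculation gives a C8-O9 bond order of 0.34 at the transition state and an O2-C7 bond order of 0.24. For the bonds already present in the partners, the optimised structure has a C8-N1 bond order of 2.10, an O9-C7 bond order of 1.52 and an O2-N1 bond order of 1.38. Measured against the whole path, C8-O9 has made 32% of its change in bond order, and O2-C7 has made 26% of its change in bond order. The two forming bonds have made 29% of their change in bond order on average. The transition state is early, and along the path the bonds change in one stage.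

The energies come next, and unless something else is named, barriers are counted from the separated molecules and given in free energy (low modes after Grimme, 1 M), in the gas phase, at ωB97M-V/def2-TZVP//B3LYP-D3(BJ)/def2-SVP. The climb to the saddle point comes out as a 26.8 kcal/mol barrier at ωB97M-V/def2-TZVP//B3LYP-D3(BJ)/def2-SVP in the gas phase, in free energy (low modes after Grimme, 1 M), above the separated molecules.

What does each partner pay to reach this geometry, and what does their contact return? The 25.1 kcal/mol of electronic energy to distort partner A, the 4.8 kcal/mol of electronic energy to distort partner B and the electronic interaction energy of -19.1 kcal/mol between them add up to the barrier of 10.8 kcal/mol in electronic energy above the separated molecules at B3LYP-D3(BJ)/def2-SVP in the gas phase.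

Which pairing of frontier orbitals has the narrower gap? The gap from the HOMO of partner A to the LUMO of partner B at B3LYP-D3(BJ)/def2-SVP, 6.9 eV, is larger than the gap from the HOMO of partner B to the LUMO of partner A at B3LYP-D3(BJ)/def2-SVP, 6.4 eV.

Where does the step end? Past the saddle point the path reaches the ring product, and the calculation places the two sides at a -25.0 kcal/mol reaction energy at ωB97M-V/def2-TZVP//B3LYP-D3(BJ)/def2-SVP in the gas phase, in free energy (low modes after Grimme, 1 M), between the separate, relaxed molecules of the two sides.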